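What happens to the bonds when this methylated cyclopropane becomes a six-membered ring, and how high is the climb?

Start with the drawing, `CC1[CH:3](/[CH:8]=[CH:2]\C)[C:9]1(C)[CH3:5]>>CC1[CH:3]=[CH:8][CH:2](C)[CH2:5][CH:9]1C`, and read off which groups sit where. The reactant has a three-membered ring made of C3, C9 and a third carbon that bears one methyl group. C3 carries a propenyl arm, in which C8 is joined to C3 by a single bond and to C2 by a double bond, and C2 bears a methyl group. C9 carries two methyl groups, and one of them is C5, with its hydrogen H5. The product has a six-membered ring made of C3, C8, C2, C5, C9 and that same methyl-bearing carbon.

Set the two drawings side by side. C9-H5 and C2-C5 form. C5-H5 and C9-C3 break. C2-C8 drops to a single bond, and C8-C3 rises to a double bond. So H5 passes from C5 to C9, and C5 becomes bonded to C2.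

From these structures one would expect a path in one stage through a cyclic array of six atoms with no intermediate. The forecaster reasoned that the barrier would be set by taking a hydrogen from an unactivated methyl group. The forecaster reasoned that C5-H5 should change before C9-H5 since the hydrogen would largely leave C5 first. The forecaster pictured the hydrogen roughly midway at the saddle, and it concluded that the transition state would be central.

Now walk along the path. What follows is electronic energy at B3LYP-D3(BJ)/def2-SVP in the gas phase wherever nothing else is named, with each barrier counted from the minimum at the reactant end of the path. By bond order is meant the Wiberg bond order in the IAO basis. The bonds to watch from here on are C9-C3, C5-H5, C9-H5 and C2-C5. 1% into the stretch of the path in which the bonds change, the electronic energy at B3LYP-D3(BJ)/def2-SVP in the gas phase stands at 28.8 kcal/mol above the minimum at the reactant end of the path; C9-H5 is 2.14 Å long (bond order 0.00), C2-C5 is 2.88 Å long (0.01), C5-H5 is 1.11 Å long (0.95), C9-C3 is 1.74 Å long (0.76).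

Where does the transition state lie? The transition state comes at 55% of the stretch of the path in which the bonds change. Look again at H5 and the two carbons C5 and C9. 55% into the stretch of the path in which the bonds change, the electronic energy at B3LYP-D3(BJ)/def2-SVP in the gas phase stands at 80.2 kcal/mol above the minimum at the reactant end of the path; C9-H5 is 1.35 Å long (bond order 0.42), C2-C5 is 2.51 Å long (0.27), C5-H5 is 1.32 Å long (0.48), C9-C3 is 2.17 Å long (0.26). Note that the point at 55% of that stretch is not the path's end: its energy stands 105.2 kcal/mol above the minimum at the product end of the path. The calculation gives a reaction energy of -25.0 kcal/mol in electronic energy between the minima at the two ends of the path at B3LYP-D3(BJ)/def2-SVP in the gas phase.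

How high is the climb to the transition state? The reaction faces a barrier of 85.9 kcal/mol in electronic energy above the minimum at the reactant end of the path at ωB97M-V/def2-TZVP//B3LYP-D3(BJ)/def2-SVP in the gas phase. The path's own profile has a barrier of 80.2 kcal/mol in electronic energy above the minimum at the reactant end of the path at B3LYP-D3(BJ)/def2-SVP in the gas phase. The blind forecast of 42.0 kcal/mol for the barrier in electronic energy above the minimum at the reactant end of the path at B3LYP-D3(BJ)/def2-SVP in the gas phase came out 38.2 kcal/mol too low. As for the place of the saddle point, the blind forecast that the transition state would be central holds: judged by how far the bond changes have come at the transition state, 48% on average (under 40% early, over 60% late), the transition state is central; the per cent of the stretch says where it lies on the way, which is another measure.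

Do the bonds change together or one after the other? Along the path C2-C5 lags behind C9-C3. C9-C3 reaches half of its change at 43% of the stretch of the path in which the bonds change, and C2-C5 reaches half of its change at 65% of that stretch. C9-C3 is further along than C5-H5 at the transition state. Turning to C5-H5 and C9-H5, the blind forecast that C5-H5 would change before C9-H5 along the path stays open: the calculation does not settle it. The forecast that the path would run in one stage holds: along the path the bonds change in one stage.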